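A: The ring of `C[C:9]1=[C:4](C=O)[CH2:6][N:1]=[N:8][CH2:3]1` carries a methyl group on C9 and a formyl group on C4, and C4-C9 is its carbon-carbon double bond. C6 stands next to C4 and C3 next to C9, both methylene carbons. N1 sits on C6, N8 sits on C3, and a double bond joins the two nitrogens.

B: The formyl group hangs on the neighbour of C6, then, and the methyl group on the neighbour of C3. What does the drawn step do with these atoms?

A: As drawn, the step runs `C[C:9]1=[C:4](C=O)[CH2:6][N:1]=[N:8][CH2:3]1>>C[C:9]([C:4](C=O)=[CH2:6])=[CH2:3].[N:1]#[N:8]`.

B: Which bonds change between the two sides?

A: C6-N1 breaks and C3-N8 breaks. C6-C4 rises to a double bond, C9-C3 rises to a double bond, C4-C9 drops to a single bond, and N8-N1 rises to a triple bond.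

A: As drawn, from left to right, this step is a retro-Diels-Alder loss of dinitrogen from a 3,6-dihydropyridazine to a diene.

B: Now the open questions. How high is the barrier of this step? Is that one number or several for the same saddle point? What happens to it when the method or the surroundings change? And what is the convention for the numbers?

A: Barriers are counted from the reactant at its lowest located minimum; unless something else is named they are given in electronic energy, in the gas phase, at ωB97M-V/def2-TZVP//B3LYP-D3(BJ)/def2-SVP.

B: How high, then?

A: This step faces a barrier in electronic energy above the reactant at its lowest located minimum at ωB97M-V/def2-TZVP//B3LYP-D3(BJ)/def2-SVP in the gas phase that comes to 14.2 kcal/mol.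

B: Keep the same structures and change the method: what comes out?

A: With the saddle point and the minima on both sides kept as optimised at B3LYP-D3(BJ)/def2-SVP, the barrier in electronic energy above the reactant at its lowest located minimum in the gas phase comes to 10.9 kcal/mol at B3LYP-D3(BJ)/def2-SVP, 13.9 kcal/mol at PBE0-D3(BJ)/def2-TZVP, 15.3 kcal/mol at ωB97X-D/6-311+G(d,p), 16.9 kcal/mol at ωB97X-D/def2-SVP and 14.2 kcal/mol at ωB97M-V/def2-TZVP.

B: Set each one against the method that produced the geometries.

A: Take them in turn. Going from B3LYP-D3(BJ)/def2-SVP to PBE0-D3(BJ)/def2-TZVP//B3LYP-D3(BJ)/def2-SVP, in electronic energy in the gas phase, raises the barrier, counted from the reactant at its lowest located minimum, by 3.0 kcal/mol.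

B: The next one?

A: Going from B3LYP-D3(BJ)/def2-SVP to ωB97X-D/6-311+G(d,p)//B3LYP-D3(BJ)/def2-SVP, in electronic energy in the gas phase, raises the barrier, counted from the reactant at its lowest located minimum, by 4.5 kcal/mol.

B: And the one with the small basis?

A: Going from B3LYP-D3(BJ)/def2-SVP to ωB97X-D/def2-SVP//B3LYP-D3(BJ)/def2-SVP, in electronic energy in the gas phase, raises the barrier, counted from the reactant at its lowest located minimum, by 6.0 kcal/mol.

B: That leaves the surroundings. What do the continuum models do to this saddle point?

A: Start with one solvent. Going from the gas phase to a conductor-like polarizable continuum model of toluene at B3LYP-D3(BJ)/def2-SVP, in electronic energy, raises the barrier, counted from the reactant at its lowest located minimum, by 1.5 kcal/mol.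

B: And its second model?

A: Going from the gas phase to the SMD (solvation model based on density) continuum model of toluene at B3LYP-D3(BJ)/def2-SVP, in electronic energy, raises the barrier, counted from the reactant at its lowest located minimum, by 2.2 kcal/mol.

B: What about the other solvent?

A: One model gives this: going from the gas phase to a conductor-like polarizable continuum model of acetonitrile at B3LYP-D3(BJ)/def2-SVP, in electronic energy, raises the barrier, counted from the reactant at its lowest located minimum, by 2.9 kcal/mol.

B: And the second model there?

A: Going from the gas phase to the SMD (solvation model based on density) continuum model of acetonitrile at B3LYP-D3(BJ)/def2-SVP, in electronic energy, raises the barrier, counted from the reactant at its lowest located minimum, by 3.8 kcal/mol.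

B: Where does the step lead?

A: It ends in the diene `C=C(C)C(=C)C=O` and `N#N`, with a reaction energy in electronic energy between the minima at the two ends of the path at B3LYP-D3(BJ)/def2-SVP in the gas phase that comes to -29.9 kcal/mol.

B: And with the method we began from?

A: The same two ends are separated by a reaction energy in electronic energy between the minima at the two ends of the path at ωB97M-V/def2-TZVP//B3LYP-D3(BJ)/def2-SVP in the gas phase that comes to -35.9 kcal/mol.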